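Problem. Take the reaction `[C-:5]([OH:7])=[NH2+:2].NC(O)[CH2:1]O>>NC(O)[CH:1](O)[CH:5]([OH:7])[NH2:2]`. How high is the barrier, and what are the lengths of the three forming and breaking bonds at the transition state? The saddle point and the energies are the RGD1 data set's: electronic energies at B3LYP-D3/TZVP in the gas phase, each side as the set optimised it, each molecule on its own. The set assigned the saddle point to this reaction with a trained classifier and reports no path followed from it at a DFT level. Bond orders (Wiberg, IAO basis) and IAO charges are ours, at B3LYP-D3(BJ)/def2-SVP on the set's geometries.

I begin with the drawn structures. One reactant is `[NH2+:2]=[C-:5][OH:7]`. Its carbon C5 carries a formal negative charge, a hydroxyl oxygen O7 and a double bond to N2, which is drawn positive. The other reactant is `NC(O)[CH2:1]O`. Its carbon C1 bears a hydroxyl group and the hydrogen H1. The product is one molecule, `NC(O)C(O)C(N)O`.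

Which bonds change? I compare the two sides. In the product C5 holds the former H1 and is bonded to C1. So C5-H1 forms, C1-C5 forms and C1-H1 breaks. C5 is inserted between C1 and H1. I commit to that.

What kind of transition state is this? The reacting atoms are C1, C5 and H1, and they form a ring of three atoms.

How long are the three bonds in that ring? The optimised saddle point has lengths of 1.15 Å for C5-H1 and 2.36 Å for C1-C5 and 1.63 Å for C1-H1 at the transition state.

How far has each bond come there? In terms of bond order, C5-H1 has made 79% of its change in bond order, and C1-H1 has made 80% of its change in bond order. For the carbon-carbon bond, C1-C5 has made 53% of its change in bond order. Where does that place the saddle point? On the whole, the transition state is late.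

How high is the climb? The calculation gives a barrier above the separate reactants that comes to 30.0 kcal/mol. What does the step return? The computed result is a -46.4 kcal/mol reaction energy. And the way back? It faces a 76.4 kcal/mol reverse barrier above the product.

In short: a barrier of 30.0 kcal/mol above the separate reactants at B3LYP-D3/TZVP; C5-H1 at 1.15 Å and C1-C5 at 2.36 Å and C1-H1 at 1.63 Å at the transition state.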